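`C1CC[C:4](=[CH2:8])[C:9](=[CH2:1])C1.C=C[CH:3]=[O:2]`

The bonds change in a ring of six atoms at the saddle point: C1, C9, C4 and C8 from the diene `C=C1CCCCC1=C`, and C3 and O2 from the aldehyde group of `C=CC=O`. Here the carbonyl group takes the part that a carbon-carbon double bond plays in the ordinary version of this cycloaddition, while the vinyl group of the aldehyde stays a spectator. Written with labels, the step is `C1CC[C:4](=[CH2:8])[C:9](=[CH2:1])C1.C=C[CH:3]=[O:2]>>C=C[C@@H:3]1[CH2:1][C:9]2=[C:4](CCCC2)[CH2:8][O:2]1`.

Reading round the ring from the drawn structures, two new bonds appear. C1-C3 forms, and C8-O2 forms. The two methylene double bonds of the diene, C1-C9 and C4-C8, each drop to a single bond. C3-O2 drops to a single bond as well. C9-C4 rises to a double bond, and it is shared with the cyclohexane ring that the diene brought along. The product `C=C[C@@H:3]1[CH2:1][C:9]2=[C:4](CCCC2)[CH2:8][O:2]1` is a ring ether that carries the untouched vinyl group on C3. The approach at the saddle point is exo.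

A barrier quoted for a step like this always belongs to some level of theory. How high is the climb for this step, and how does the number differ when the energies are taken again at other levels? To fix the terms: barriers are counted from the separated molecules; unless something else is named they are given in electronic energy, in the gas phase, at B3LYP-D3(BJ)/def2-SVP.

For the climb itself, the barrier in electronic energy above the separated molecules in the gas phase, always with the saddle point and the minima on both sides as optimised at B3LYP-D3(BJ)/def2-SVP, comes to 20.3 kcal/mol at B3LYP-D3(BJ)/def2-SVP, 23.2 kcal/mol at M06-2X/6-31G(d) and 24.7 kcal/mol at ωB97X-D/def2-SVP.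

What is left at the end of the step? The geometry's own level yields a reaction energy of -27.0 kcal/mol in electronic energy between the separate, relaxed molecules of the two sides at B3LYP-D3(BJ)/def2-SVP in the gas phase. Next stands a reaction energy of -33.2 kcal/mol in electronic energy between the separate, relaxed molecules of the two sides at M06-2X/6-31G(d)//B3LYP-D3(BJ)/def2-SVP in the gas phase. The third value is a reaction energy of -32.6 kcal/mol in electronic energy between the separate, relaxed molecules of the two sides at ωB97X-D/def2-SVP//B3LYP-D3(BJ)/def2-SVP in the gas phase.

Now the shifts in the barrier against the geometry's own level. In electronic energy in the gas phase, the change from B3LYP-D3(BJ)/def2-SVP to M06-2X/6-31G(d)//B3LYP-D3(BJ)/def2-SVP raises the barrier, counted from the separated molecules, by 2.9 kcal/mol. In electronic energy in the gas phase, the change from B3LYP-D3(BJ)/def2-SVP to ωB97X-D/def2-SVP//B3LYP-D3(BJ)/def2-SVP raises the barrier, counted from the separated molecules, by 4.4 kcal/mol.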